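In `CC(C)[C:9]#[N+:5][O-:8].CS[CH:3]=[CH2:2]>>CS[C@H:3]1[C:9](C(C)C)=[N:5][O:8][CH2:2]1`, an isopropyl group sits on C9, the carbon end of the nitrile oxide `CC(C)[C:9]#[N+:5][O-:8]`, and a methylthio group sits on C3, the inner carbon of the alkene `[CH2:2]=[CH:3]SC`. The step drawn here, read from left to right, is a 1,3-dipolar cycloaddition of a nitrile oxide to an alkene. C9 of the nitrile oxide is triply bonded to N5, which bears a formal positive charge, and N5 is bonded to O8, which bears a formal negative charge. The alkene has C3, with its one hydrogen and the sulfur, at one end and C2, a methylene end, at the other. The product side holds one neutral molecule, `CS[C@@H:3]1[CH2:2][O:8][N:5]=[C:9]1C(C)C`, with a five-membered ring of C3, C9, N5, O8 and C2. Two bonds are new: C9-C3 joins the carbon end of the nitrile oxide to the sulfur-bearing carbon, and O8-C2 joins the oxygen to the methylene end. C3-C2 drops to a single bond, and C9-N5 drops from a triple to a double bond; no bond breaks as drawn, and no atom leaves. In the ring, the isopropyl-bearing C9 and the sulfur-bearing C3 are neighbours, and C3, with four different substituents, is a stereocentre, drawn as one configuration. Reaction energies are differences between the separate, relaxed molecules of the two sides; the geometries come from B3LYP-D3(BJ)/def2-SVP and stay the same at both levels; the comparison is of electronic energies in the gas phase. From B3LYP-D3(BJ)/def2-SVP to ωB97M-V/def2-TZVP this step's reaction energy goes from -42.6 kcal/mol to -47.6 kcal/mol; the shift is -5.0 kcal/mol. Over 1,539 counted steps of this class, the shift has a median of -7.2 kcal/mol, eight of ten from -9.6 kcal/mol to -5.8 kcal/mol; this step, one of those counted, lies over that span. On a further step of the class, its reaction energy at B3LYP-D3(BJ)/def2-SVP less 7.2 kcal/mol stands for the one at ωB97M-V/def2-TZVP; the margin is 2.4 kcal/mol, that span's farthest reach from its median; the margin tells how well the one level can stand in for the other in this class, not how accurate either is. On this step: -42.6 kcal/mol less 7.2 kcal/mol gives -49.8 kcal/mol, where ωB97M-V/def2-TZVP gives -47.6 kcal/mol, a gap of 2.2 kcal/mol, inside the margin; a step beyond the span's end nearer the median can still lie inside the margin, which is the span's longer side.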